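Start with what you can read off the drawing: `C[C:9]1=[CH:1][CH2:8][S:10](=O)(=O)[CH2:6][CH:2]=[C:5]1c1ccncc1>>C/[C:9]([CH:1]=[CH2:8])=[C:5](\c1ccncc1)[CH:2]=[CH2:6].O=[S:10]=O`. Look at the sulfur atom S10. It carries two oxygens and sits between two methylene carbons, C6 and C8. Next to those stand C2 and C1, each with one hydrogen, and each double-bonded to a substituted ring carbon: C2 to C5, C1 to C9. C9 carries a methyl group, C5 carries a pyridyl group through the carbon opposite the nitrogen, and C5 and C9 are joined to each other. Count round the ring and you get seven atoms.

What has to change? C8-S10 and C6-S10 break, and the sulfur leaves with its two oxygens. C8-C1, C2-C6 and C9-C5 rise to a double bond, while C1-C9 and C5-C2 drop to a single bond.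

As drawn, from left to right, this step is a cheletropic loss of sulfur dioxide from a 2,7-dihydrothiepine 1,1-dioxide to a hexa-1,3,5-triene whose middle double bond is cis along the chain.

In the triene that forms, the chain runs cis through the middle double bond, so the two other groups on that bond, one of them a methyl group, stand cis to each other; whether the bond is labelled E or Z depends only on the priority ranks of its groups.

What would you guess from the structures alone? The forecaster reasoned that the methyl and pyridyl groups sat away from the breaking bonds and that their influence would be mostly indirect. It judged neither group to be strongly polarizing. The forecaster expected a barrier noticeably lower than for five-membered rings of this kind, because the seven-membered ring would relieve ring tension and bring the transition state earlier. And the overall energy? The forecaster reasoned that the step would gain a free small molecule and trade two carbon-sulfur single bonds and two internal alkenes for a conjugated system and sulfur dioxide. It expected the step to run downhill in electronic energy.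

Now turn to the calculation. What follows is electronic energy at ωB97M-V/def2-TZVP on geometries from B3LYP-D3(BJ)/def2-SVP in the gas phase wherever nothing else is named, with each barrier counted from the reactant at its lowest located minimum.

How high is the saddle point? The climb comes to a barrier of 40.1 kcal/mol in electronic energy above the reactant at its lowest located minimum at ωB97M-V/def2-TZVP//B3LYP-D3(BJ)/def2-SVP in the gas phase. The blind forecast of 32.0 kcal/mol for the barrier in electronic energy above the reactant at its lowest located minimum at ωB97M-V/def2-TZVP//B3LYP-D3(BJ)/def2-SVP in the gas phase was 8.1 kcal/mol too low.

Now walk through the kinds of energy. Zero-point energy is the vibrational energy that a molecule keeps even at absolute zero. With that term in place, you have a barrier of 37.1 kcal/mol in electronic energy with zero-point energy above the reactant at its lowest located minimum at ωB97M-V/def2-TZVP//B3LYP-D3(BJ)/def2-SVP in the gas phase. Next comes enthalpy, with a barrier of 37.8 kcal/mol in enthalpy above the reactant at its lowest located minimum at ωB97M-V/def2-TZVP//B3LYP-D3(BJ)/def2-SVP in the gas phase. And free energy? The harmonic form brings a barrier of 35.5 kcal/mol in free energy (harmonic, 1 atm) above the reactant at its lowest located minimum at ωB97M-V/def2-TZVP//B3LYP-D3(BJ)/def2-SVP in the gas phase. Change the treatment of the low modes and you get a barrier of 36.0 kcal/mol in free energy (low modes after Grimme, 1 atm) above the reactant at its lowest located minimum at ωB97M-V/def2-TZVP//B3LYP-D3(BJ)/def2-SVP in the gas phase. What about the standard state? The harmonic form now gives a barrier of 35.5 kcal/mol in free energy (harmonic, 1 M) above the reactant at its lowest located minimum at ωB97M-V/def2-TZVP//B3LYP-D3(BJ)/def2-SVP in the gas phase. Its partner with the other treatment of the low modes is a barrier of 36.0 kcal/mol in free energy (low modes after Grimme, 1 M) above the reactant at its lowest located minimum at ωB97M-V/def2-TZVP//B3LYP-D3(BJ)/def2-SVP in the gas phase.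

Now keep the geometries and change the method. The barrier in electronic energy above the reactant at its lowest located minimum in the gas phase, always with the saddle point and the minima on both sides as optimised at B3LYP-D3(BJ)/def2-SVP, comes to 23.3 kcal/mol at B3LYP-D3(BJ)/def2-SVP, 28.1 kcal/mol at B3LYP-D3(BJ)/def2-TZVP, 35.2 kcal/mol at M06-2X/6-31G(d) and 40.1 kcal/mol at ωB97M-V/def2-TZVP. How far do these numbers sit from the method that made the geometries? Set against B3LYP-D3(BJ)/def2-SVP, B3LYP-D3(BJ)/def2-TZVP//B3LYP-D3(BJ)/def2-SVP raises the barrier, counted from the reactant at its lowest located minimum, by 4.8 kcal/mol, both in electronic energy in the gas phase. In the same comparison, set against B3LYP-D3(BJ)/def2-SVP, M06-2X/6-31G(d)//B3LYP-D3(BJ)/def2-SVP raises the barrier, counted from the reactant at its lowest located minimum, by 11.9 kcal/mol, both in electronic energy in the gas phase.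

What does a surrounding continuum do to the climb? Going from the gas phase to a conductor-like polarizable continuum model of acetonitrile at B3LYP-D3(BJ)/def2-SVP, in electronic energy, raises the barrier, counted from the reactant at its lowest located minimum, by 1.2 kcal/mol. The second model gives its own answer: going from the gas phase to the SMD (solvation model based on density) continuum model of acetonitrile at B3LYP-D3(BJ)/def2-SVP, in electronic energy, raises the barrier, counted from the reactant at its lowest located minimum, by 1.1 kcal/mol. Now take the other solvent. Going from the gas phase to a conductor-like polarizable continuum model of toluene at B3LYP-D3(BJ)/def2-SVP, in electronic energy, moves the barrier, counted from the reactant at its lowest located minimum, by 0.7 kcal/mol, which counts as about the same. Its second model comes next: going from the gas phase to the SMD (solvation model based on density) continuum model of toluene at B3LYP-D3(BJ)/def2-SVP, in electronic energy, moves the barrier, counted from the reactant at its lowest located minimum, by 0.4 kcal/mol, which counts as about the same.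

Where does the step lead? The step has a reaction energy of 25.5 kcal/mol in electronic energy between the minima at the two ends of the path at ωB97M-V/def2-TZVP//B3LYP-D3(BJ)/def2-SVP in the gas phase. Its path shows a reaction energy of 16.4 kcal/mol in electronic energy between the minima at the two ends of the path at B3LYP-D3(BJ)/def2-SVP in the gas phase. The calculation finds a reaction energy of 23.5 kcal/mol in electronic energy between the separate, relaxed molecules of the two sides at ωB97M-V/def2-TZVP//B3LYP-D3(BJ)/def2-SVP in the gas phase. The blind forecast of -15.0 kcal/mol for the reaction energy in electronic energy between the separate, relaxed molecules of the two sides at ωB97M-V/def2-TZVP//B3LYP-D3(BJ)/def2-SVP in the gas phase was 38.5 kcal/mol too low.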